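The forecaster saw the structures, the bonds that change, the level, the medium and the question, and it saw no number of the calculation. The step as drawn is `OC[C:9](CCCC/[CH:1]=[CH:3]/[CH:2]=[CH2:8])=[CH2:5]>>OC[C@:9]12CCCC[C@@H:1]1[CH:3]=[CH:2][CH2:8][CH2:5]2`. The step drawn here, read from left to right, is an intramolecular Diels-Alder reaction. The reactant holds a conjugated diene running over C1, C3, C2 and C8, with C8 as its methylene end. A second double bond joins C9 to the methylene carbon C5, and C9 also bears the hydroxymethyl group. Four methylene groups link C9 to C1, the inner end of the diene. Two bonds form, C8-C5 and C1-C9. C5-C9, C8-C2 and C3-C1 each drop to a single bond, and C2-C3 rises to a double bond. The product has two fused six-membered rings, and C9 ends up as a quaternary carbon. The path in question has a trans ring fusion at its transition state.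

The forecaster judged that neither the diene nor the alkene was electronically activated, since alkyl groups and a hydroxymethyl group would polarize neither pi system strongly. The forecaster reasoned that the tether would help somewhat. It reasoned that building the quaternary centre and holding the tether in the trans arrangement would each cost energy. The forecaster concluded that the barrier would be that of an unactivated thermal step. The two forming bonds were expected to be clearly unequal. The forecaster reasoned that C1-C9 would stay long, because that bond would join two substituted carbons, one of them turning quaternary. C8-C5 should be the shorter of the two, since two methylene ends could approach closely. The forecaster pictured both bonds still long and the reactant pi systems largely intact. It concluded that the transition state would be central.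

How high is the climb? Unless something else is named, barriers are counted from the reactant at its lowest located minimum and given in electronic energy, in the gas phase, at ωB97M-V/def2-TZVP//B3LYP-D3(BJ)/def2-SVP. With the saddle point and the minima on both sides kept as optimised at B3LYP-D3(BJ)/def2-SVP, the barrier in electronic energy above the reactant at its lowest located minimum in the gas phase comes to 25.6 kcal/mol at B3LYP-D3(BJ)/def2-SVP, 34.7 kcal/mol at B3LYP/6-31G(d), 25.3 kcal/mol at B3LYP-D3(BJ)/6-31G(d), 23.9 kcal/mol at PBE0-D3(BJ)/def2-SVP and 31.2 kcal/mol at ωB97M-V/def2-TZVP. The blind forecast of 28.0 kcal/mol for the barrier in electronic energy above the reactant at its lowest located minimum at ωB97M-V/def2-TZVP//B3LYP-D3(BJ)/def2-SVP in the gas phase proved 3.2 kcal/mol too low. Across the whole step, the calculation places a reaction energy of -40.2 kcal/mol between the reactant and the product, each at its lowest located minimum, in electronic energy at ωB97M-V/def2-TZVP//B3LYP-D3(BJ)/def2-SVP in the gas phase.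

Now the saddle point itself. The optimised structure carries a single imaginary frequency of 485i cm-1, and along the path the bonds change in one stage. C8-C5 makes up 62% of the stretching of the two forming bonds in the imaginary mode, and C1-C9 makes up 38% of the stretching of the two forming bonds in the imaginary mode.

How long are the two forming bonds at this point? The bond between the two methylene ends appears with C8-C5 at 2.20 Å at the transition state. The forecast of 2.15 Å for C8-C5 proved 0.05 Å too short, which counts as a hit. The bond to the future quaternary carbon appears with C1-C9 at 2.33 Å. The forecast of 2.45 Å for C1-C9 proved 0.12 Å too long, which counts as a hit. For scale, the finished bonds show C8-C5 at 1.54 Å at the product end of the path and C1-C9 at 1.56 Å.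

The next question is how far the electrons have moved. The charges are IAO charges and the bond orders are of Wiberg's kind, in the IAO basis, at B3LYP-D3(BJ)/def2-SVP. The bond order of C1-C9 at the transition state, 0.31, is smaller than that of C8-C5, 0.39. Of the bonds drawn double in the reactant, the saddle point shows C8-C2 with a bond order of 1.51 at the transition state, C3-C1 with a bond order of 1.50 and C5-C9 with a bond order of 1.49. The link inside the diene appears as C2-C3 with a bond order of 1.37. C8-C5 has covered 39% of the way to its product bond order, and C1-C9 has covered 32% of the way to its product bond order. On average the two forming bonds stand at 35% of their change in bond order, with a synchronicity of 0.90 at the transition state. As to the place of the saddle point along the path, the blind forecast that the transition state would be central does not hold: the transition state is early.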